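Look at `C[C:2](=O)[CH:1](O)[N:6]=[C:4]=O>>C[C:2](=O)[C:4](=O)/[N:6]=[CH:1]\O`: which bonds have to be made and broken? C4-C2 forms and C2-C1 breaks. The steps of its class are taken from two public data sets and computed anew: those in which the same pattern of bonds between the same elements forms, breaks and changes in order.

What do you see in the reactant? Start at the left: a methyl group sits on C2, and C2 carries a doubly bonded oxygen, so C2 is the carbonyl carbon of an acetyl group. That acetyl group is joined to C1. What else does C1 bear? One hydrogen, one hydroxyl group and N6, all through single bonds. N6 is double-bonded to C4, and C4 has a second double bond, to its own oxygen: N6, C4 and that oxygen make up an isocyanate group. Neither molecule as drawn holds a ring.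

Where does the acetyl group end up? On C4. You can read the change as the acetyl group passing from C1 to C4 across N6, with C2 as the atom that changes partner. N6 stays bonded to both C1 and C4 on each side of the arrow, and what alters is the order of those two bonds. C1-N6 rises to a double bond. C4-N6 drops to a single bond. At the saddle point the reacting atoms C1, C2, C4 and N6 form a ring of four atoms.

What is new in the product? C4 is now a carbonyl carbon bearing the acetyl group and N6, which puts two carbonyl carbons, C2 and C4, directly side by side. C1 now bears its hydrogen, its hydroxyl group and a double bond to N6.

The geometries come from B3LYP-D3(BJ)/def2-SVP; the barriers, electronic energies in the gas phase, count from the minimum at the reactant end of the path. -0.9 kcal/mol: by so much this step's barrier moves from B3LYP/def2-SVP, 78.7 kcal/mol, to B3LYP-D3(BJ)/def2-SVP, 77.8 kcal/mol. In its class, 135 steps computed alike, the same change comes to -0.6 kcal/mol in the median and to between -1.4 kcal/mol and +0.3 kcal/mol in eight of ten: this step lies inside that span. Add the class's median to a barrier at B3LYP/def2-SVP: in eight of ten or more of these steps the sum lay within 0.9 kcal/mol of the barrier at B3LYP-D3(BJ)/def2-SVP; on a next step of the class allow for as much. This step's own sum, 78.1 kcal/mol, misses its barrier at B3LYP-D3(BJ)/def2-SVP by 0.3 kcal/mol: within the allowance; with nothing added the two barriers lie 0.9 kcal/mol apart; this step is one of the 135 steps counted.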